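Start with the drawings. On one side stands `COC(=O)C[C:5]#[N+:6][S-:3]`, which serves in both reactions. Its C5 is triple-bonded to N6, N6 carries the plus charge, S3 at the end carries the minus charge, and a methylene with an ester on it hangs from C5. On the other side stands an alkene, `[CH2:2]=[CH:9]OC(=O)OC` in the methoxycarbonyloxy member and `[CH2:2]=[CH:9]SC` in the methylthio member. C2 is a bare methylene end in both, and C9 carries the group. C5-C9 forms and S3-C2 forms, so a ring closes through C5, N6, S3, C2 and C9. The one thing changed is the group on C9, and C9 gains a bond: the change sits directly on a reacting atom. In one member C9 carries the oxygen of a carbonate, and in the other it carries the sulfur of a thioether.

The forecaster reasoned that C5 would be the electrophilic end of the dipole and that the alkene would react through its occupied pi orbital. It reasoned that the sulfur of the methylthio group would be a much better donor than the carbonate oxygen. The forecaster argued that the oxygen would lend little density to the double bond because its lone pair would already be shared with the carbonyl. The forecaster thought that the free lone pair on sulfur would push the alkene's pi orbital up and shrink its gap to the dipole's empty orbital. The forecaster concluded that the methylthio member would have the lower barrier. It guessed a size for the gap as well.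

The level is ωB97M-V/def2-TZVP//B3LYP-D3(BJ)/def2-SVP in the gas phase and the energies are given in electronic energy, unless something else is named; a barrier is counted from the separated molecules. On the order of the two barriers: the blind forecast that the methylthio member would have the lower barrier does not hold: the barrier in electronic energy above the separated molecules at ωB97M-V/def2-TZVP//B3LYP-D3(BJ)/def2-SVP in the gas phase for the methoxycarbonyloxy member, 7.5 kcal/mol, is lower than that for the methylthio member, 9.2 kcal/mol. The blind forecast of 2.5 kcal/mol for the gap by which the methylthio member would lie below the other, both barriers taken in electronic energy above the separated molecules at ωB97M-V/def2-TZVP//B3LYP-D3(BJ)/def2-SVP in the gas phase, came out 4.2 kcal/mol too large. Set side by side in the calculation, the barrier in electronic energy above the separated molecules at ωB97M-V/def2-TZVP//B3LYP-D3(BJ)/def2-SVP in the gas phase of the methoxycarbonyloxy member lies 1.7 kcal/mol below that of the methylthio member.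

Now the transition states. The bond to look at next is C5-C9, the one that forms at the carbon carrying the group. C5-C9 at the transition state of the methylthio member, 2.26 Å, is longer than that bond at the transition state of the methoxycarbonyloxy member, 2.22 Å. The other new bond is S3-C2, at the methylene end. The optimised structures show C5-C9 at 2.26 Å and S3-C2 at 2.70 Å at the transition state of the methylthio member, and C5-C9 at 2.22 Å and S3-C2 at 2.68 Å at the transition state of the methoxycarbonyloxy member. The bond orders are of Wiberg's kind, in the IAO basis, at B3LYP-D3(BJ)/def2-SVP. The two members are about the same in the S3-C2 distance, the mean share of their change in bond order that the two forming bonds have made and the synchronicity, all at the transition state. Within each member, S3-C2 and C5-C9 are about equally far along at the transition state of the methylthio member, and C5-C9 and S3-C2 are about equally far along at the transition state of the methoxycarbonyloxy member. The transition state is early in both members.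

Where the step ends, with the ring closed, the reaction energy in electronic energy between the separate, relaxed molecules of the two sides at ωB97M-V/def2-TZVP//B3LYP-D3(BJ)/def2-SVP in the gas phase for the methylthio member, -54.7 kcal/mol, and that for the methoxycarbonyloxy member, -54.5 kcal/mol, are about the same. Last comes the level used for the geometries, where the barrier in electronic energy above the separated molecules at B3LYP-D3(BJ)/def2-SVP in the gas phase for the methylthio member, 3.4 kcal/mol, is higher than that for the methoxycarbonyloxy member, 1.0 kcal/mol.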